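What has to happen to the bonds in `COC(=O)[C@@H]1[C@@H]([N+](=O)[O-])[C@:5]2(C)[N:9]=[CH:7][C@H:4]1[N:3]=[N:8]2>>COC(=O)[C@@H]1[C@@H]([N+](=O)[O-])[C:5](C)=[N:9][CH:7]=[CH:4]1.[N:3]#[N:8]`?

C5-N8 and N3-C4 are the two bonds that break, and no bond forms between atoms that were apart in the reactant. As drawn, from left to right, this step is a retro-Diels-Alder loss of dinitrogen from the bridged adduct of an azine and an alkene or allene.

The reactant is one bicyclic molecule with two bridgehead carbons, C5 and C4. Three bridges of two atoms each join them: one holds N8 and N3, one holds N9 and C7, and one holds two saturated carbons. With C5-N8 and N3-C4 broken, the bridge of N8 and N3 leaves as a separate molecule of dinitrogen, and N8-N3, a double bond in the reactant, is a triple bond in that product. The other product is a single six-membered ring that holds one nitrogen atom. In that ring C5-N9 rises to a double bond, C4-C7 rises to a double bond, and C7-N9 drops to a single bond. C5 carries a methyl group and no hydrogen, and its neighbouring ring carbon carries the nitro group. C4 and C7 carry one hydrogen each, and the ring carbon beside C4 carries the methyl ester group. C5 and C4 each have four bonded neighbours in the reactant and three in the ring product, while N8 and N3 end up with one neighbour each, namely one another.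

A single level serves throughout, B3LYP-D3(BJ)/def2-SVP in the gas phase, for geometries and harmonic frequencies too; both reaction energies are differences between the separate, relaxed molecules of the two sides, product side less reactant side; throughout this class one molecule becomes two; 298.15 K, every species an ideal gas at 1 atm. This step has an electronic reaction energy of -34.1 kcal/mol; in free energy it stands at -49.5 kcal/mol: a correction of -15.4 kcal/mol. By itself the entropy term is -13.2 kcal/mol: each of the two products has translation and rotation of its own, where the one reactant had a single share; zero-point energy and thermal enthalpy make up the other -2.2 kcal/mol of the correction. Across all classes, over 8,144 computed steps in which one molecule becomes two (none larger than 24 non-hydrogen atoms), the corrections centre on a median of -15.1 kcal/mol, with four in five between -17.1 kcal/mol and -13.3 kcal/mol; without a class to go by, the estimate is the electronic reaction energy less 15.1 kcal/mol, give or take 2.0 kcal/mol. The margin is too narrow for some kinds of splitting, though, which take off about 18 kcal/mol. Among 538 counted steps of this class the median correction is -15.3 kcal/mol; -15.8 kcal/mol to -14.9 kcal/mol holds four in five; the step told here stands inside that range. To estimate the reaction energy in free energy of a further step of this class, take 15.3 kcal/mol off its electronic reaction energy and allow 0.5 kcal/mol (how far that range reaches from its median); such a margin covers the correction alone and says nothing of how accurate either reaction energy is. Worked on this step, the rule by the count of molecules gives -49.2 kcal/mol; computed: -49.5 kcal/mol; 0.3 kcal/mol apart, inside the count's margin of 2.0 kcal/mol. The class's rule yields -34.1 kcal/mol less 15.3 kcal/mol, that is -49.4 kcal/mol, and leaves 0.1 kcal/mol to the computed -49.5 kcal/mol: inside the class's margin of 0.5 kcal/mol; here the class's rule comes nearer.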